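In `COC(=O)[c:5]1nc[cH:7][n:8][n:2]1` the reacting carbon C5 carries the methyl ester group and stands between N2 and an unlabelled ring nitrogen. N2 is bonded to N8, and N8 to C7, a ring carbon with one hydrogen. The ring has six atoms, three of them nitrogen, and its third carbon, also unlabelled, lies between C7 and the unlabelled nitrogen. The partner `COB(OC)[C:4]#[CH:9]` is a terminal alkyne: C4 carries a boron atom with two methoxy groups on it, and C9 carries one hydrogen. The reaction as drawn is `COC(=O)[c:5]1nc[cH:7][n:8][n:2]1.COB(OC)[C:4]#[CH:9]>>COB(OC)[c:4]1[c:5](C(=O)OC)nc[cH:7][cH:9]1.[N:8]#[N:2]`.

As drawn, from left to right, this step is a Diels-Alder reaction of a triazine or pyridazine with an alkyne in which dinitrogen leaves in the same kinetic step. From the saddle point the path followed at this level leads down to the aromatic ring and dinitrogen and passes the bicyclic adduct's geometry without stopping at a minimum.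

C5 and C7 are linked by two atoms on each side of the triazine ring: N2 and N8 on one side, the unlabelled nitrogen and carbon on the other. C5-C4 forms and C7-C9 forms, each joining a carbon of the alkyne to a carbon of the ring. C5-N2 breaks and N8-C7 breaks, which takes N2 and N8 out of the ring as `[N:8]#[N:2]`, with a triple bond between them. In `COB(OC)[c:4]1[cH:9][cH:7]cn[c:5]1C(=O)OC` a pyridine ring is new, with C4 and C9 where N2 and N8 stood. The boron group on C4 and the ester group on C5 stand on neighbouring ring atoms, and the former triple bond C4-C9 is a ring bond.

Barriers from the separated molecules, in electronic energy, in the gas phase, on geometries optimised at B3LYP-D3(BJ)/def2-SVP. This step's barrier reads 11.5 kcal/mol at B3LYP-D3(BJ)/def2-SVP and 17.4 kcal/mol at B3LYP-D3(BJ)/def2-TZVP, a move by +5.9 kcal/mol. Of its class 296 steps are computed alike: for them that move has a median of +3.5 kcal/mol, and eight of ten lie between +2.7 kcal/mol and +5.0 kcal/mol: this step lies over the upper end of that span. The B3LYP-D3(BJ)/def2-TZVP barrier of a next step computed alike is estimated from its B3LYP-D3(BJ)/def2-SVP barrier by adding the class's median, and 1.5 kcal/mol is the allowance: eight of ten or more of the steps counted came within the allowance. On this step itself the barrier at B3LYP-D3(BJ)/def2-SVP lies 5.9 kcal/mol from the one at B3LYP-D3(BJ)/def2-TZVP; the median added brings it to 15.0 kcal/mol, 2.4 kcal/mol away: outside the allowance. This step belongs to the 296 steps counted.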